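Take the reaction as drawn, `C[C:5]#[N+:9][N-:10]/[C:6](C)=[C:8](/[N+](=O)[O-])[CH3:7]>>C/[CH:5]=[N:9]/[N:10]=[C:6](/C)[C:8]([N+](=O)[O-])=[CH2:7]`, and look at what sits around the reacting atoms. C5 carries a methyl group and a triple bond to N9, which bears the positive formal charge. N10, next along, bears the negative formal charge and is joined to C6. C6 has a methyl group of its own and a double bond to C8. C8 holds the nitro group and also C7, a methyl carbon, and H7 is one of the hydrogens on C7.

What must change? You can read it off the two sides: H7-C7 breaks and H7-C5 forms. Now follow the chain between those two ends. C7-C8 rises to a double bond, C8-C6 drops to a single bond, C6-N10 rises to a double bond, and N9-C5 drops to a double bond.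

The step drawn here, read from left to right, is a [1,6] shift of hydrogen from a methyl group, cis to the dipole on the far carbon of the vinyl group, to the nitrile carbon of an N-vinyl nitrile imine, giving an azine. This shift is one of two rival steps of this nitrile imine, and this calculation does not show it to beat the other, ring closure to a 4H-pyrazole.

So what is open? How high is the barrier, and does its value stay put when you count a different kind of energy, change the level, or surround the molecule with a medium? Before any number, fix the terms: here the level is ωB97M-V/def2-TZVP//B3LYP-D3(BJ)/def2-SVP in the gas phase, energies are told in electronic energy and a barrier is measured from the minimum at the reactant end of the path, save where something else is named.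

The hydrogen has to cross a barrier that comes to 24.3 kcal/mol above the minimum at the reactant end of the path, in electronic energy at ωB97M-V/def2-TZVP//B3LYP-D3(BJ)/def2-SVP in the gas phase. Now walk through the kinds of energy, one at a time. With zero-point vibration in the count, you get a barrier that comes to 21.7 kcal/mol above the minimum at the reactant end of the path, in electronic energy with zero-point energy at ωB97M-V/def2-TZVP//B3LYP-D3(BJ)/def2-SVP in the gas phase. Enthalpy brings a barrier that comes to 20.7 kcal/mol above the minimum at the reactant end of the path, in enthalpy at ωB97M-V/def2-TZVP//B3LYP-D3(BJ)/def2-SVP in the gas phase. What about free energy? The calculation has a barrier that comes to 24.1 kcal/mol above the minimum at the reactant end of the path, in free energy (harmonic, 1 atm) at ωB97M-V/def2-TZVP//B3LYP-D3(BJ)/def2-SVP in the gas phase. Treat the low modes differently and you read a barrier that comes to 23.0 kcal/mol above the minimum at the reactant end of the path, in free energy (low modes after Grimme, 1 atm) at ωB97M-V/def2-TZVP//B3LYP-D3(BJ)/def2-SVP in the gas phase.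

One choice remains, the standard state. The standard state is the reference condition of pressure or concentration at which every species in a free energy is taken to stand. Change it and you find a barrier that comes to 24.1 kcal/mol above the minimum at the reactant end of the path, in free energy (harmonic, 1 M) at ωB97M-V/def2-TZVP//B3LYP-D3(BJ)/def2-SVP in the gas phase. With the low modes treated after Grimme, the figure is a barrier that comes to 23.0 kcal/mol above the minimum at the reactant end of the path, in free energy (low modes after Grimme, 1 M) at ωB97M-V/def2-TZVP//B3LYP-D3(BJ)/def2-SVP in the gas phase.

Next, keep the geometries and change the method. Level after level on the same structures (the saddle point and the minima on both sides, from B3LYP-D3(BJ)/def2-SVP), the barrier in electronic energy above the minimum at the reactant end of the path in the gas phase reads 21.3 kcal/mol at B3LYP-D3(BJ)/def2-SVP, 20.7 kcal/mol at PBE0-D3(BJ)/def2-SVP, 23.7 kcal/mol at ωB97X-D/def2-TZVP and 24.3 kcal/mol at ωB97M-V/def2-TZVP. How do these compare with the method that produced the geometries? In electronic energy in the gas phase, the change from B3LYP-D3(BJ)/def2-SVP to PBE0-D3(BJ)/def2-SVP//B3LYP-D3(BJ)/def2-SVP moves the barrier, counted from the minimum at the reactant end of the path, by 0.6 kcal/mol: the two values count as about the same. In electronic energy in the gas phase, the change from B3LYP-D3(BJ)/def2-SVP to ωB97X-D/def2-TZVP//B3LYP-D3(BJ)/def2-SVP raises the barrier, counted from the minimum at the reactant end of the path, by 2.4 kcal/mol.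

And what does a surrounding medium do? Take toluene, with each of two models. Going from the gas phase to a conductor-like polarizable continuum model of toluene at B3LYP-D3(BJ)/def2-SVP, in electronic energy, raises the barrier, counted from the minimum at the reactant end of the path, by 1.7 kcal/mol. Going from the gas phase to the SMD (solvation model based on density) continuum model of toluene at B3LYP-D3(BJ)/def2-SVP, in electronic energy, raises the barrier, counted from the minimum at the reactant end of the path, by 2.3 kcal/mol. Now take acetonitrile, again with both. Going from the gas phase to a conductor-like polarizable continuum model of acetonitrile at B3LYP-D3(BJ)/def2-SVP, in electronic energy, raises the barrier, counted from the minimum at the reactant end of the path, by 3.4 kcal/mol. Going from the gas phase to the SMD (solvation model based on density) continuum model of acetonitrile at B3LYP-D3(BJ)/def2-SVP, in electronic energy, raises the barrier, counted from the minimum at the reactant end of the path, by 3.6 kcal/mol.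

Where does the step lead? The azine lies at the end of the path.

The step shows a reaction energy that comes to -15.5 kcal/mol between the minima at the two ends of the path, in electronic energy at B3LYP-D3(BJ)/def2-SVP in the gas phase.

It also shows a reaction energy that comes to -23.4 kcal/mol between the minima at the two ends of the path, in electronic energy at ωB97M-V/def2-TZVP//B3LYP-D3(BJ)/def2-SVP in the gas phase.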